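A pyridine ring is the centre of `C[C:6](C)(N)[C:5]([NH:1][c:3]1c(N2CCC[C@H]2c2nc3cc(Cl)c(Cl)cc3[nH]2)ncc(-c2ccc(OCC(F)(F)F)cc2)[cH:4]1)=[O:7]`. One pyridine carbon beside the ring nitrogen carries the nitrogen of a pyrrolidine ring, and the pyrrolidine carbon next to that nitrogen carries a benzimidazole through the carbon between its two nitrogens; the benzene ring of the benzimidazole holds two chlorine atoms. A further pyridine carbon carries a separate benzene ring directly, and that ring bears a trifluoroethoxy group at its far end. Behind the energies and structures stands OrbMol v2, which is a neural network potential. C3, the pyridine carbon beside the pyrrolidine-bearing carbon, holds N1, and C4 with its hydrogen is its other ring neighbour. N1 carries H1 and the carbonyl carbon C5; C5 holds O7 and C6, and C6 bears two methyl groups and an amino group. What happens here is a rotation about the bond from carbon to nitrogen in an N-aryl amide. Which neighbour of N1 lies on the side of O7 at each stage? Does N1 keep its three bonds in one plane? What becomes of the C5-N1 length? Which other bonds join in? What does the climb cost, and where does the end lie against the start? The side of O7 is held by C3 at the start and by H1 at the end. The dihedral angle O7-C5-N1-H1 runs from about 170° at the start to 54° at the saddle point and to about -5° at the end. The dihedral angle O7-C5-N1-C3 passes from about -5° through -71° at the saddle to about -165°. At the saddle point C3 and H1 straddle the carbonyl plane and lean toward O7. C5-N1 goes from 1.37 Å at the start to 1.45 Å in the transition state and to 1.38 Å at the end. The sum of the three bond angles at N1 goes from 360° at the start to about 335° at the saddle and to 357° at the end. The group joined through C6-C5 turns as well. C5-C6 runs from 1.54 Å through 1.52 Å at the saddle to 1.54 Å. OrbMol v2 stands in for ωB97M-V/def2-TZVPD. A turn about N1-C3 comes with the motion. At the transition state the departure from flat about N1-C3 comes to about 55°; it is about 35° at the start and about 75° at the end. Gas-phase electronic energy is meant, counted from the starting minimum, unless said otherwise. The path demands a climb of 12.7 kcal/mol in electronic energy to the saddle point and a free energy barrier of 13.1 kcal/mol at 298 K and one atmosphere (Grimme's treatment of low modes). The barrier belongs to a single starting conformer. The end lies 2.4 kcal/mol above the start in electronic energy. In free energy at 298 K, the end minus the start is 3.1 kcal/mol. The end faces a barrier of 10.3 kcal/mol in electronic energy for the way back. Just one of the two paths over the top was calculated.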